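What can be trusted before any number? Only the drawing. The azide `CC[N:4]=[N+:5]=[N-:6]` carries an ethyl group on N4, and N6 is its bare end. The alkyne `FC(F)(F)C[C:8]#[CH:9]` has a hydrogen on C9 and a methylene on C8, and that methylene bears the trifluoromethyl group. In the partner `COCC[C:8]#[CH:9]` the same methylene bears a methoxymethyl group instead. The reaction as drawn, `CC[N:4]=[N+:5]=[N-:6].FC(F)(F)C[C:8]#[CH:9]>>CC[n:4]1[n:5][n:6][cH:9][c:8]1CC(F)(F)F`, forms two bonds, N4-C8 and N6-C9, and the second member forms the same two. One methylene stands between the varied group and C8.

What might so remote a change do? The forecaster reasoned that either group could act only inductively through that methylene. It reasoned that the trifluoromethyl group would draw electron density along the chain and lower the alkyne's orbitals. The forecaster expected a lower-lying empty orbital to strengthen the azide's donation into the alkyne. The methoxymethyl group was expected to leave the alkyne much like a plain alkyl-substituted one. The forecaster concluded that the trifluoromethyl member would have the lower barrier, with a gap just above the line for calling the two the same.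

Now the barriers. Here the level is ωB97M-V/def2-TZVP//B3LYP-D3(BJ)/def2-SVP in the gas phase, energies are told in electronic energy and a barrier is measured from the separated molecules, save where something else is named. The blind forecast that the trifluoromethyl member would have the lower barrier holds: the barrier in electronic energy above the separated molecules at ωB97M-V/def2-TZVP//B3LYP-D3(BJ)/def2-SVP in the gas phase for the methoxymethyl member, 20.7 kcal/mol, is higher than that for the trifluoromethyl member, 18.9 kcal/mol. On the size of the gap, the blind forecast of 1.2 kcal/mol for the gap by which the trifluoromethyl member would lie below the other, both barriers taken in electronic energy above the separated molecules at ωB97M-V/def2-TZVP//B3LYP-D3(BJ)/def2-SVP in the gas phase, came out 0.6 kcal/mol too small, which counts as a hit. Read from one member to the other, the barrier in electronic energy above the separated molecules at ωB97M-V/def2-TZVP//B3LYP-D3(BJ)/def2-SVP in the gas phase of the methoxymethyl member lies 1.8 kcal/mol above that of the trifluoromethyl member.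

What, then, has to be known about the saddle points? The varied group hangs from the methylene on C8. The question therefore goes to N4-C8, the bond that reaches that carbon. N4-C8 at the transition state of the methoxymethyl member, 2.24 Å, is longer than that bond at the transition state of the trifluoromethyl member, 2.20 Å. And at the other end of the azide, where C9 carries its hydrogen? N6-C9 at the transition state of the methoxymethyl member, 2.12 Å, is shorter than that bond at the transition state of the trifluoromethyl member, 2.16 Å. Within each member the two distances can be set against each other as well: N4-C8 at the transition state of the trifluoromethyl member, 2.20 Å, is longer than N6-C9, 2.16 Å, and N6-C9 at the transition state of the methoxymethyl member, 2.12 Å, is shorter than N4-C8, 2.24 Å.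

Distances are one measure, but how far has each bond come in bond order? Bond orders are Wiberg bond orders in the IAO basis, at B3LYP-D3(BJ)/def2-SVP. At the transition state of the trifluoromethyl member, N6-C9 and N4-C8 are about equally far along, and N6-C9 and N4-C8 are about equally far along at the transition state of the methoxymethyl member. Across the pair, the two members are about the same in the share of its change in bond order that N4-C8 has made and the share of its change in bond order that N6-C9 has made, all at the transition state. And where on the path do the saddle points stand? The transition state is early in both members.

Where does the step end? The first member arrives at the triazole `CCn1nncc1CC(F)(F)F`, the second at `CCn1nncc1CCOC`. The reaction energy in electronic energy between the separate, relaxed molecules of the two sides at ωB97M-V/def2-TZVP//B3LYP-D3(BJ)/def2-SVP in the gas phase for the trifluoromethyl member, -76.1 kcal/mol, and that for the methoxymethyl member, -76.4 kcal/mol, are about the same.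

One question remains: how far does the effect hang on the level of theory? The barrier in electronic energy above the separated molecules at B3LYP-D3(BJ)/def2-SVP in the gas phase for the methoxymethyl member, 14.4 kcal/mol, is higher than that for the trifluoromethyl member, 13.3 kcal/mol.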